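Problem. An enone carrying an aminomethyl group on its carbonyl carbon rearranges to a ketene: `C/[CH:6]=[C:5](/C)[C:9](=O)[CH2:7]N>>C[C@H:6]([C:5](C)=[C:9]=O)[CH2:7]N`. How high is the barrier of this step, and is its transition state early, central or late? For the convention of the answer, barriers are counted from the reactant as the data set optimised it on its own; unless something else is named they are given in electronic energy, in the gas phase, at B3LYP-D3/TZVP. The energies are the RGD1 data set's own, at B3LYP-D3/TZVP; the set assigned the saddle point to this reaction with a trained classifier and reports no path followed from it at a DFT level; bond orders and charges are ours, at B3LYP-D3(BJ)/def2-SVP on the data set's geometries.

Solution. The structures are read as drawn. In the reactant `C/[CH:6]=[C:5](/C)[C:9](=O)[CH2:7]N` the carbonyl carbon C9 is bonded to the alkene carbon C5 and to the aminomethyl carbon C7, and C5 is doubly bonded to C6, which bears a methyl group and a hydrogen. In the product `C[C:5](=[C:9]=O)[C@@H:6](C)[CH2:7]N` C7 is bonded to C6, and C9 keeps only C5 and its oxygen as neighbours. Two bonds are therefore exchanged: C7-C6 forms and C7-C9 breaks. The bond C5-C6 drops to a single bond, and C9-C5 rises to a double bond, which makes C9 the central carbon of a ketene. The reacting atoms C7, C9, C5 and C6 form a ring of four atoms at the transition state. C6 becomes a stereocentre in the product.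

What would one expect for the cost of such a shift? The forecaster reasoned that a saturated carbon migrating over a three-carbon unit could not bond simply to both partners at once, so that the barrier should lie above those of orbital-allowed pericyclic steps. The forecaster thought that the amino group on C7 would spread any positive character arising on the migrating carbon, and that this would ease the stretching of the old bond. It reasoned that the methyl groups would matter modestly. The forecaster pictured C7 roughly between its old and new partners, with both partial bonds stretched by a comparable amount and the forming one expected to be slightly longer than the breaking one.

For the height of the step the calculation gives an 82.3 kcal/mol barrier in electronic energy at B3LYP-D3/TZVP in the gas phase (above the reactant as the data set optimised it on its own). On the barrier: the blind forecast of 45.0 kcal/mol for the barrier in electronic energy at B3LYP-D3/TZVP in the gas phase (above the reactant as the data set optimised it on its own) lies 37.3 kcal/mol under the calculated value. The two sides of the reaction are set against each other by a reaction energy in electronic energy at B3LYP-D3/TZVP in the gas phase (between the molecules of the two sides, each as the data set optimised it on its own) that comes to 6.2 kcal/mol. For the way back the calculation gives a reverse barrier in electronic energy at B3LYP-D3/TZVP in the gas phase (above the product as the data set optimised it on its own) that comes to 76.1 kcal/mol.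

The next question is the geometry of the four-membered ring at the saddle point. The calculation places C7-C6 at 2.21 Å and C7-C9 at 1.96 Å at the transition state. On the forming bond: the forecast of 2.30 Å for C7-C6 is 0.09 Å longer than the calculated value and counts as a hit. On the breaking bond: the forecast of 2.20 Å for C7-C9 is 0.24 Å longer than the calculated value.

How far have the bonds changed at that geometry? For what follows, the bond orders are of Wiberg's kind, in the IAO basis and the charges are IAO charges, at B3LYP-D3(BJ)/def2-SVP on the data set's geometries. The migrating carbon is tied to its two partners with a bond order of 0.35 for C7-C6 at the transition state and a bond order of 0.48 for C7-C9. The carbon framework beneath it shows a bond order of 1.45 for C9-C5 and a bond order of 1.22 for C5-C6. As shares of the whole change, C7-C6 has made 35% of its change in bond order, and C7-C9 has made 50% of its change in bond order. The charges address the question of positive character on the migrating carbon: the calculation gives C7 with a charge of -0.24 e, beside C9 with a charge of 0.35 e and C6 with a charge of 0.03 e. For the position of the saddle point between the two sides, on average the two forming and breaking bonds stand at 43% of their change in bond order, and the transition state is central.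

Answer: a barrier of 82.3 kcal/mol in electronic energy at B3LYP-D3/TZVP in the gas phase (above the reactant as the data set optimised it on its own); a central transition state.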